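Notes to self, reading the groups off the drawing: `CCC/[C:7](=[CH:8]/[CH-:6][N+:10]#[C:3]C)[CH3:9]>>CCC[C:7](/[CH:8]=[CH:6]\[N:10]=[CH:3]\C)=[CH2:9]`. C3, the nitrile carbon, bears a methyl group and is triply bonded to N10, the atom with the positive charge. C9 is itself a methyl group, attached to C7, and C7 also bears a propyl group and a double bond to C8. C8 carries one hydrogen and is joined to C6, a carbon with one hydrogen and the negative charge, and C6 is bonded to N10.

The step drawn here, read from left to right, is a [1,6] shift of hydrogen from a methyl group, cis to the dipole on the far carbon of the vinyl group, to the nitrile carbon of a C-vinyl nitrile ylide, giving a 2-azatriene.

H9 is one of the three hydrogens on C9. The H9-C9 bond breaks and the H9-C3 bond forms. C9-C7 rises to a double bond, C7-C8 drops to a single bond, and C8-C6 rises to a double bond. In the neutral product, C9 is a terminal methylene group and C3 bears the former H9 and its methyl group, with a double bond to N10. Double and single bonds now alternate along the open chain from C9 to C3.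

Both barriers start from the reactant at its lowest located minimum; B3LYP-D3(BJ)/def2-SVP, gas phase, is the level of geometries, harmonic frequencies and energies alike; in this class one molecule passes through the saddle point. To the electronic barrier is added the change in zero-point energy, the energy that a molecule's vibrations keep even at absolute zero. With zero-point energy the barrier of this step reads 10.8 kcal/mol, in electronic energy 12.8 kcal/mol: they differ by the correction, -2.0 kcal/mol. The corrections of 166 counted steps of the class have a median of -2.2 kcal/mol; four fifths lie from -2.5 kcal/mol to -2.0 kcal/mol; the step told here lies at the upper end of that range. The electronic barrier of a further step, lowered by 2.2 kcal/mol, estimates the barrier with zero-point energy; the margin, 0.3 kcal/mol, was enough for at least four in five counted steps. On this step the rule predicts 10.6 kcal/mol, the calculation finds 10.8 kcal/mol, 0.2 kcal/mol away, inside the margin.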